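The forecaster saw the structures, the bonds that change, the level, the medium and what was asked. Every number of the calculation stayed hidden from it. The step as drawn runs `CC(=O)O[C:9]1=[CH:8][C@@H:5](C)[N:4]=[N:2][CH2:3]1>>CC(=O)O[C:9](/[CH:8]=[CH:5]\C)=[CH2:3].[N:4]#[N:2]`. As drawn, from left to right, this step is a retro-Diels-Alder loss of dinitrogen from a 3,6-dihydropyridazine to a diene.

The reactant is a six-membered ring made of C9, C8, C5, N4, N2 and C3. C9 and C8 share the carbon-carbon double bond of the ring, and C9 carries the oxygen of the ester group. N2 and N4 share a nitrogen-nitrogen double bond. C5 bears a methyl group and one hydrogen, while C3 is a methylene carbon. Each nitrogen is tied to one of these two saturated carbons. On the product side stand two molecules. C5-N4 and C3-N2 break, so the ring opens and N2 and N4 leave as dinitrogen, with a triple bond between them. The four carbons stay behind as an open chain: C5-C8 rises to a double bond, C9-C3 rises to a double bond, and C8-C9 drops to a single bond. The ester group stays on C9, and the methyl group stays on C5 at one end of the diene.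

The forecaster reasoned that partial positive or radical character would be better tolerated at the methyl-bearing C5 than at the unsubstituted C3. It argued that the oxygen on C9 could help the double bond forming to C3. It judged that this help would be weaker than the alkyl substitution at C5. The forecaster concluded that C5-N4 should run ahead and be the longer of the two breaking bonds at the transition state. It expected C3-N2 to be somewhat shorter and still well extended. The forecaster pictured the transition state as central overall. The forecaster assumed that a cyclic azo compound of this kind would lose nitrogen on moderate heating, and it guessed its barrier from that.

Now the calculation. The saddle point between the two sides has a single imaginary frequency of 533i cm-1, and the path has a single stage.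

Start at the methyl-bearing carbon. The ring has a C5-N4 distance of 1.50 Å at the reactant end of the path, and the saddle point has a C5-N4 distance of 1.84 Å at the transition state. The forecast of 2.14 Å for C5-N4 was 0.30 Å too long.

The methylene end comes next. The ring has a C3-N2 distance of 1.50 Å at the reactant end of the path, and the saddle point has a C3-N2 distance of 1.88 Å at the transition state. The forecast of 2.02 Å for C3-N2 was 0.14 Å too long, which counts as a hit. C5-N4 at the transition state, 1.84 Å, is shorter than C3-N2, 1.88 Å.

The motion across the saddle point divides between the two ends of the ring. C5-N4 makes up 50% of the stretching of the two breaking bonds in the imaginary mode, and C3-N2 makes up 50% of the stretching of the two breaking bonds in the imaginary mode.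

Bonding is the next question. By bond order is meant the Wiberg bond order in the IAO basis, by charge the IAO charge, at B3LYP-D3(BJ)/def2-SVP. The two bonds on their way out appear as C5-N4 with a bond order of 0.57 at the transition state and C3-N2 with a bond order of 0.56. The carbon chain shows C5-C8 with a bond order of 1.25, C9-C3 with a bond order of 1.27 and C8-C9 with a bond order of 1.53, and the nitrogen pair shows N2-N4 with a bond order of 2.37. The bond order of C5-N4 at the transition state, 0.57, and that of C3-N2, 0.56, are about the same. C5-N4 stands at 40% of its change in bond order at the transition state, and C3-N2 stands at 42% of its change in bond order. Along the path C3-N2 and C5-N4 change together. At the transition state, C3-N2 and C5-N4 are about equally far along, with a synchronicity of 0.98 at the transition state. The two breaking bonds have made 41% of their change in bond order on average at the transition state. The blind forecast that the transition state would be central holds: the transition state is central.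

Energy remains. Energies are given in electronic energy at ωB97M-V/def2-TZVP//B3LYP-D3(BJ)/def2-SVP in the gas phase, unless something else is named, and a barrier is counted from the reactant at its lowest located minimum. Going from the ring to the diene and dinitrogen comes with a -32.3 kcal/mol reaction energy in electronic energy between the separate, relaxed molecules of the two sides at ωB97M-V/def2-TZVP//B3LYP-D3(BJ)/def2-SVP in the gas phase. On the way there the ring has to pass a barrier of 17.4 kcal/mol in electronic energy above the reactant at its lowest located minimum at ωB97M-V/def2-TZVP//B3LYP-D3(BJ)/def2-SVP in the gas phase. The blind forecast of 31.0 kcal/mol for the barrier in electronic energy above the reactant at its lowest located minimum at ωB97M-V/def2-TZVP//B3LYP-D3(BJ)/def2-SVP in the gas phase was 13.6 kcal/mol too high.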